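`COC(=O)OC[C:1]1([Cl:7])[N:3]=[N:5]1>>COC(=O)OC[C:1][Cl:7].[N:3]#[N:5]`

`CCC(=O)C[C:1]1([Cl:7])[N:3]=[N:5]1>>CCC(=O)C[C:1][Cl:7].[N:3]#[N:5]`

Taken from left to right as drawn, the one reaction is a loss of dinitrogen from a diazirine to a carbene and so is the other.

Both reactions share one core: a three-membered ring of C1, N3 and N5, with chlorine on C1 and a methylene carbon as the other substituent of C1. In the methoxycarbonyloxy member and in the propanoyl member alike, the left-hand side is this one diazirine molecule, and the right-hand side is two molecules: a carbene and dinitrogen. The bonds C1-N3 and C1-N5 are gone on the right-hand side, and with them the ring. C1 there carries two substituents, the chlorine and the methylene carbon, and no nitrogen. N3 and N5 stand as a molecule of their own, and the double bond drawn between them on the left-hand side is a triple bond on the right-hand side. The one group that is changed sits on the methylene carbon: a methoxycarbonyloxy group in the methoxycarbonyloxy member, bound there through an oxygen atom, and a propanoyl group in the propanoyl member, bound there through its carbonyl carbon. On both sides the methylene carbon lies between this group and C1, in the diazirine and in the carbene alike.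

Both reaction energies are defined alike: the difference between the separate, relaxed molecules of the two sides, with the left-hand side subtracted; a difference of 1.0 kcal/mol or less is too close to call; above that, the lower reaction energy is the more negative or less positive one; in the solvent model no structure is relaxed again: reactants and products stand as optimised in the gas phase; the reaction energies compared are electronic ones, from the single level B3LYP-D3(BJ)/def2-SVP.

For the reaction energy in the gas phase the calculation returns 11.4 kcal/mol for the methoxycarbonyloxy member and 13.9 kcal/mol for the propanoyl member, so that the methoxycarbonyloxy member lies 2.5 kcal/mol lower.

Taken in a conductor-like polarizable continuum model of toluene, the reaction energy is 10.4 kcal/mol in the methoxycarbonyloxy member's case and 13.2 kcal/mol in the propanoyl member's, so that the methoxycarbonyloxy member lies 2.8 kcal/mol lower.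

Run the propanoyl member's reaction forwards and the methoxycarbonyloxy member's backwards, on paper: the energy of that exchange is the propanoyl member's reaction energy less the methoxycarbonyloxy member's.

The methoxycarbonyloxy member's reaction energy shifts by -1.0 kcal/mol between the gas phase and the conductor-like model of toluene; the propanoyl member's shifts by -0.7 kcal/mol; that takes the difference from +2.5 kcal/mol to +2.8 kcal/mol: a change of 0.3 kcal/mol.

For this class the count runs over 75 pairs, which draw on 57 reactions: by size, reaction energies shift by 0.9 kcal/mol in the median and differences change by 0.1 kcal/mol; eight in ten differences change by no more than 0.3 kcal/mol; 55 pairs can be ranked in the gas phase, and in the conductor-like model of toluene the ranking is unchanged in 54, reversed in none and lost, as too close, in 1; this pair was itself counted.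

For a pair of the class that was not counted, take the difference as it stands in the gas phase and use that value in the conductor-like model of toluene: eight pairs out of ten stay within 0.3 kcal/mol; of the 55 ranked pairs the ranking survives in 54; for a single reaction energy the median shift is 0.9 kcal/mol, two times the difference's 0.1 kcal/mol or more; the counts compare one setting with the other and give no verdict on the continuum model.

This pair's own difference changes by 0.3 kcal/mol between the two settings, within the rule's 0.3 kcal/mol; in the gas phase as in the conductor-like model of toluene, the lower reaction energy belongs to the methoxycarbonyloxy member.

How often such an estimate holds was counted on some computed cases of the class; for further cases it may hold less often.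

With the geometries unchanged, a better level, ωB97M-V/def2-TZVP, gives gas-phase reaction energies of +5.4 kcal/mol for the methoxycarbonyloxy member and +7.6 kcal/mol for the propanoyl member.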